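The reaction as drawn is `C/[N:7]=[N+:6](\C)[N-:3]C(=O)C(F)(F)F.C[C:4](CC#N)=[CH2:8]>>C[N:7]1[N:6](C)[N:3](C(=O)C(F)(F)F)[C@@:4](C)(CC#N)[CH2:8]1`. The step drawn here, read from left to right, is a 1,3-dipolar cycloaddition of an azimine to an alkene.

The three nitrogens of the azimine form a chain, N7, N6, N3, and each carries one substituent beyond that chain. N7, at one end, bears a methyl group and is drawn with a double bond to N6. The central atom N6 bears a second methyl group and the formal positive charge. N3, at the other end, bears the formal negative charge and is bonded to the carbonyl carbon of a trifluoroacetyl group, whose trifluoromethyl group stands on that carbonyl carbon. The alkene has two unlike ends. C8 is a methylene end, with two hydrogens as its substituents. C4 bears a methyl group and a cyanomethyl group, in which one methylene carbon lies between C4 and the cyano group. Neither alkene carbon carries a heteroatom directly.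

Two bonds form in this step. N7-C8 forms between the methyl-bearing end of the azimine and the methylene end of the alkene. N3-C4 forms between the acylated nitrogen and the disubstituted alkene carbon. N7-N6 drops to a single bond, and C8-C4 drops to a single bond. The saddle point of the step has the exo shape. The new ring of the product is five-membered, made of N7, N6, N3, C4 and C8, and the drawn product carries no formal charges. C4 is now a stereocentre, drawn in one configuration, with methyl, cyanomethyl, N3 and C8 as its four substituents.

On geometries from B3LYP-D3(BJ)/def2-SVP throughout: electronic energies in the gas phase, with barriers from the separated molecules. At M06-2X/def2-TZVP this step's barrier is 14.3 kcal/mol, at ωB97M-V/def2-TZVP 13.2 kcal/mol: a move by -1.1 kcal/mol. Its class, 154 steps computed alike, has a median of -0.6 kcal/mol for that change, with eight of ten from -1.4 kcal/mol to +0.2 kcal/mol: this step lies inside that span. What to allow for on a next step of this class computed alike: 0.8 kcal/mol around the barrier at M06-2X/def2-TZVP with the class's median added, as in eight of ten or more of these steps. Held against this step: the sum, 13.7 kcal/mol, lies 0.5 kcal/mol from the barrier at ωB97M-V/def2-TZVP, 13.2 kcal/mol: inside the allowance.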